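The forecaster could see the structures, the bonds that change, the level and the medium. It could see no number of the calculation: no energy, no length, no bond order. Partner A is `O=[C:3]=[CH:1]F`, which bears C1 and C3, and partner B is `CCOC[CH:2]=[O:9]`, which bears C2 and O9. Two bonds form, C1-C2 and C3-O9. The drawn product holds a four-membered ring.

Which atoms should lead the attack? The forecaster reasoned that the fluorine on C1 would make C3 a good acceptor for a lone pair of O9. It reasoned that O9 would attack C3 and that C1-C2 would trail.

How high should the climb be? The forecaster expected poor orbital overlap in the crossed approach. It also expected the building of a four-membered ring to cost energy, and it expected the fluorine to give some of that cost back. From these thoughts it guessed a figure for the barrier.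

What should the saddle point look like? The forecaster expected C3-O9 to be well advanced and C1-C2 to remain long. The forecaster concluded that the transition state would be central, because one bond would be far along and the other would have barely begun.

What kind of path joins the two sides? The calculation locates a saddle point with a single imaginary frequency of 361i cm-1, and the path has a single stage.

How long are the two new bonds at that point? The optimised structure has C1-C2 measuring 2.36 Å at the transition state. The forecast of 2.35 Å for C1-C2 was 0.01 Å too short, which counts as a hit. For scale, the calculation has C1-C2 measuring 1.54 Å at the product end of the path. The other new bond shows C3-O9 measuring 1.86 Å at the transition state. The forecast of 1.80 Å for C3-O9 was 0.06 Å too short, which counts as a hit. Its scale comes from C3-O9 measuring 1.37 Å at the product end of the path.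

Now the height of the climb. Throughout, barriers are counted from the separated molecules; unless something else is named they are given in electronic energy, in the gas phase, at ωB97M-V/def2-TZVP//B3LYP-D3(BJ)/def2-SVP. With the saddle point and the minima on both sides kept as optimised at B3LYP-D3(BJ)/def2-SVP, the barrier in electronic energy above the separated molecules in the gas phase comes to 7.8 kcal/mol at B3LYP-D3(BJ)/def2-SVP, 6.2 kcal/mol at B3LYP-D3(BJ)/6-31G(d), 13.5 kcal/mol at M06-2X/6-311+G(d,p), 11.6 kcal/mol at ωB97X-D/def2-SVP and 12.6 kcal/mol at ωB97M-V/def2-TZVP. The blind forecast of 29.0 kcal/mol for the barrier in electronic energy above the separated molecules at ωB97M-V/def2-TZVP//B3LYP-D3(BJ)/def2-SVP in the gas phase was 16.4 kcal/mol too high.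

What does the whole step release or cost? The calculation arrives at a reaction energy in electronic energy between the separate, relaxed molecules of the two sides at ωB97M-V/def2-TZVP//B3LYP-D3(BJ)/def2-SVP in the gas phase that comes to -45.5 kcal/mol.

What does the approach cost each molecule, and what comes back from their contact? The electronic distortion energy of partner B at B3LYP-D3(BJ)/def2-SVP in the gas phase, 6.1 kcal/mol, is smaller than that of partner A, 15.3 kcal/mol. Against this distortion stands an electronic interaction energy of -13.5 kcal/mol between the two distorted partners at the transition state at B3LYP-D3(BJ)/def2-SVP in the gas phase.

Which pair of frontier orbitals lies closer? The gap from the HOMO of partner B to the LUMO of partner A at B3LYP-D3(BJ)/def2-SVP, 4.6 eV, is smaller than the gap from the HOMO of partner A to the LUMO of partner B at B3LYP-D3(BJ)/def2-SVP, 5.5 eV.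

Does charge pass from one molecule to the other? For the next two questions a convention is needed: charges are IAO charges and bond orders are Wiberg bond orders in the IAO basis, at B3LYP-D3(BJ)/def2-SVP. The computed structure carries a net charge of -0.01 e on partner A at the transition state and a net charge of 0.01 e on partner B at the transition state.

How far have the bonds come? The two new bonds show C1-C2 with a bond order of 0.23 at the transition state and C3-O9 with a bond order of 0.36. The two old bonds of the reacting groups show C1-C3 with a bond order of 1.40 and C2-O9 with a bond order of 1.47. In terms of progress, C1-C2 has made 24% of its change in bond order, and C3-O9 has made 34% of its change in bond order. The motion over the saddle point offers a second measure: C1-C2 makes up 24% of the stretching of the two forming bonds in the imaginary mode, and C3-O9 makes up 76% of the stretching of the two forming bonds in the imaginary mode. On average the two forming bonds stand at 29% of their change in bond order at the transition state. The blind forecast that the transition state would be central does not hold: the saddle point is early.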